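The methyl member: `C/[CH:7]=[CH:3]/[CH:2]=[CH2:9].O=C[CH:5]=[CH2:4]>>C[C@@H:7]1[CH:3]=[CH:2][CH2:9][CH2:4][C@@H:5]1C=O`. The acetoxy member: `CC(=O)O/[CH:7]=[CH:3]/[CH:2]=[CH2:9].O=C[CH:5]=[CH2:4]>>CC(=O)O[C@@H:7]1[CH:3]=[CH:2][CH2:9][CH2:4][C@@H:5]1C=O`. The two reactions shown share their class: either one, taken from left to right as drawn, is a Diels-Alder reaction.

The one change between the two drawings is the group on C7: the methyl member carries a methyl group there, the acetoxy member an acetoxy group, bonded to C7 through an oxygen atom. On the left-hand side of each reaction stand two separate molecules. One is an open chain of four carbons, C9, C2, C3 and C7, drawn with double bonds at C9-C2 and C3-C7. The other has a double bond at C4-C5 and a formyl group on C5. On the right-hand side of each stands one molecule, a six-membered ring of C7, C3, C2, C9, C4 and C5. That ring has two bonds that the left-hand side lacks, C9-C4 and C7-C5. C9-C2, C3-C7 and C4-C5 each drop to a single bond, and C2-C3 rises to a double bond. C7 is itself one of the atoms whose bonds change, in both members. The changed group stands on the end of the chain on the left-hand side, and on the right-hand side on the ring carbon bonded to the formyl-bearing C5.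

The same structures, those optimised at B3LYP-D3(BJ)/def2-SVP, are used at both levels; two reaction energies within 1.0 kcal/mol of each other are too close to call; otherwise the more negative one is named as the lower; right-hand side less left-hand side, taken between the separate, relaxed molecules of the two sides: that is either member's reaction energy; the four reaction energies are electronic energies, computed for the gas phase. The methyl member's reaction energy at M06-2X/def2-TZVP amounts to -41.1 kcal/mol, the acetoxy member's to -42.9 kcal/mol; the difference comes to 1.8 kcal/mol, and the lower value belongs to the acetoxy member. The methyl member has a reaction energy of -42.8 kcal/mol at ωB97M-V/def2-TZVP, the acetoxy member one of -45.5 kcal/mol; the difference comes to 2.7 kcal/mol, and the lower value belongs to the acetoxy member. The acetoxy member's reaction energy less the methyl member's equals the energy of an exchange on paper, in which the acetoxy member's reaction runs forwards and the methyl member's backwards. Between M06-2X/def2-TZVP and ωB97M-V/def2-TZVP the shifts in reaction energy are -1.7 kcal/mol for the methyl member, -2.6 kcal/mol for the acetoxy member: the difference goes from -1.8 kcal/mol to -2.7 kcal/mol, a change of 0.9 kcal/mol. For 3,579 pairs from 3,823 reactions of the class, signs aside, the median is 2.6 kcal/mol for a reaction energy's shift and 0.2 kcal/mol for a difference's change, and 0.4 kcal/mol bounds the change in eight pairs out of ten; a lower member is named at M06-2X/def2-TZVP in 2,149 pairs; at ωB97M-V/def2-TZVP that member stays lower in 2,058, gives way in none, and the call is too close in 91; that count includes this pair. Looking ahead to the next pair of this class, carry the difference at M06-2X/def2-TZVP over unchanged; eight times out of ten the difference at ωB97M-V/def2-TZVP lies within 0.4 kcal/mol of that; in 2,058 of the 2,149 ranked pairs the lower member stays the same; one reaction energy alone shifts by 2.6 kcal/mol in the median, at least double the 0.2 kcal/mol of a difference; whether either level is right in itself, these counts do not say. This pair's own difference changes by 0.9 kcal/mol between the two settings, outside the rule's 0.4 kcal/mol; the ranking is the same both times: the acetoxy member lies lower at M06-2X/def2-TZVP and at ωB97M-V/def2-TZVP.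

How often such an estimate holds was counted on some computed cases of the class; for further cases it may hold less often.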